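`[Cl-:5].N#Cc1ccc([CH2:2][Br:6])cc1`

Two bonds to track. Cl5-C2 forms. C2-Br6 breaks. That is the whole change, and I write it out to be sure: `[Cl-:5].N#Cc1ccc([CH2:2][Br:6])cc1>>N#Cc1ccc([CH2:2][Cl:5])cc1.[Br-:6]`.

I read the structures. The chloride `[Cl-:5]` arrives as a bare anion with a formal negative charge. Its partner is `N#Cc1ccc([CH2:2][Br:6])cc1`. C2 is a methylene carbon. It carries two hydrogens, the bromine Br6 and a benzene ring. The cyano group sits on that ring, para to the methylene carbon. On the product side I find `N#Cc1ccc([CH2:2][Cl:5])cc1` and `[Br-:6]`. One halide goes in, the other halide goes out. The negative charge moves from Cl5 to Br6. The ring and the cyano group are drawn the same on both sides.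

Now my questions. How high is the saddle point between these two sides? And what does that height mean, once I ask which level of theory supplies it and which medium surrounds it?

I need a convention before I take any energy. I fix it now: unless something else is named, an energy here is an electronic energy at ωB97M-V/def2-TZVP on geometries from B3LYP-D3(BJ)/ma-def2-SVP (with p functions on hydrogen) in a conductor-like polarizable continuum model of acetonitrile, and a barrier is counted from the separated molecules; the geometries were optimised in that medium too.

With that fixed, I take the climb itself, and the calculation gives a 13.7 kcal/mol barrier in electronic energy above the separated molecules at ωB97M-V/def2-TZVP//B3LYP-D3(BJ)/ma-def2-SVP (with p functions on hydrogen) in a conductor-like polarizable continuum model of acetonitrile.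

Same saddle point, same geometries, other levels. What does each one say? Set side by side, on the geometries optimised at B3LYP-D3(BJ)/ma-def2-SVP (with p functions on hydrogen), the saddle point's and those of the minima on both sides, the barrier in electronic energy above the separated molecules in a conductor-like polarizable continuum model of acetonitrile comes to 10.6 kcal/mol at B3LYP-D3(BJ)/ma-def2-SVP (with p functions on hydrogen), 7.9 kcal/mol at B3LYP-D3(BJ)/def2-TZVP, 14.4 kcal/mol at M06-2X/def2-TZVP and 13.7 kcal/mol at ωB97M-V/def2-TZVP.

I leave them standing as four answers to one question. I pick none.

The medium comes last. The anion is free at the start, and I ask what a continuum does to the climb. For the continuum of the geometries, going from the gas phase to a conductor-like polarizable continuum model of acetonitrile at B3LYP-D3(BJ)/ma-def2-SVP (with p functions on hydrogen), both on the geometries optimised in a conductor-like polarizable continuum model of acetonitrile, in electronic energy, raises the barrier, counted from the separated molecules, by 26.9 kcal/mol. Next medium. Going from the gas phase to a conductor-like polarizable continuum model of dichloromethane at B3LYP-D3(BJ)/ma-def2-SVP (with p functions on hydrogen), both on the geometries optimised in a conductor-like polarizable continuum model of acetonitrile, in electronic energy, raises the barrier, counted from the separated molecules, by 24.7 kcal/mol. One medium is left. Going from the gas phase to a conductor-like polarizable continuum model of water at B3LYP-D3(BJ)/ma-def2-SVP (with p functions on hydrogen), both on the geometries optimised in a conductor-like polarizable continuum model of acetonitrile, in electronic energy, raises the barrier, counted from the separated molecules, by 27.3 kcal/mol.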